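The bonds to be made and broken are read from the two structures, `C[C@:3]1(c2cccc(C#N)c2)[CH:7]=[CH:2][O:5]1>>C/[C:3](c1cccc(C#N)c1)=[CH:7]/[CH:2]=[O:5]`. The step drawn here, read from left to right, is a four-electron ring opening of a 2H-oxete. The reactant is a four-membered ring of one oxygen and three carbons, with one carbon-carbon double bond in the ring. The product is an open-chain unsaturated aldehyde, its carbon-carbon double bond standing next to the carbonyl group. O5-C3 breaks, and no pair of atoms that is unbonded in the reactant is bonded in the product. The new double bonds lie between atoms that are already joined: C7-C3 rises to a double bond, and O5-C2 rises to a double bond. C2-C7, the double bond of the ring, drops to a single bond. C3 carries a methyl group and a phenyl ring with a cyano group at the meta position; in the reactant, O5 and C7 complete its four neighbours, and it is drawn as a stereocentre of defined configuration. C7 and C2 each carry one hydrogen, and in the product C2 is the aldehyde carbon with O5 as its carbonyl oxygen. The C7-C3 double bond is drawn with the methyl group and C2 on opposite sides. The geometries come from B3LYP-D3(BJ)/def2-SVP and stay the same at both levels; the comparison is of electronic energies in the gas phase; reaction energies are differences between the reactant and the product, each at its lowest located minimum. The reaction energy of this step is -27.5 kcal/mol at B3LYP-D3(BJ)/def2-SVP, -23.2 kcal/mol at ωB97M-V/def2-TZVP; that is a shift of +4.3 kcal/mol. Over 319 counted steps of this class, the shift has its median at +4.3 kcal/mol; +2.6 kcal/mol to +5.8 kcal/mol holds eight of ten; this step is among those counted and lies inside that span. As to a further step of the class, the class's rule gives its reaction energy at ωB97M-V/def2-TZVP as the one at B3LYP-D3(BJ)/def2-SVP plus 4.3 kcal/mol; the margin is 1.7 kcal/mol (how far the span above reaches from its median); the margin tells how well the one level can stand in for the other in this class, not how accurate either is. Worked on this step, -27.5 kcal/mol plus 4.3 kcal/mol makes -23.2 kcal/mol: the value at ωB97M-V/def2-TZVP, to the tenth.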